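I start at the reactant end, where every bond stands as drawn. The whole step, with its labels, is this: `[CH:4]#[N+:7][S-:8].CC(=O)O[C:3]1=[CH:9]CCC1>>CC(=O)O[C@:3]12CCC[C@H:9]1[S:8][N:7]=[CH:4]2`. As drawn, from left to right, this step is a 1,3-dipolar cycloaddition of a nitrile sulfide to an alkene.

I read the left side atom by atom. The first molecule, `[CH:4]#[N+:7][S-:8]`, is a chain of three heavy atoms. C4 carries one hydrogen and is drawn with a triple bond to N7. N7 has the formal plus. S8, on the other side of N7, has the formal minus. So C4 and S8 are the two ends of the chain.

The second molecule is `CC(=O)O[C:3]1=[CH:9]CCC1`. C3 and C9 are joined by a double bond. C3 bears the acetoxy group through an oxygen, and C9 bears one hydrogen. That double bond is part of a five-membered ring. Three methylene carbons complete the ring.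

Now the right side. C4 is bonded to C3, and S8 is bonded to C9. So two bonds form, C4-C3 and S8-C9. C3-C9 drops to a single bond. C4-N7 is drawn double there. N7 and S8 stay bonded to each other, and the acetoxy group stays on C3. The product holds two fused five-membered rings.

That is the map. I fix my terms next. Unless something else is named, an energy here is an electronic energy at B3LYP-D3(BJ)/def2-SVP in the gas phase, and a barrier is counted from the complex of the two partners. Bond orders are Wiberg bond orders in the IAO basis and charges are IAO charges.

I walk the path now, with my eye on the two pairs of atoms that have to meet. Where do C4-C3 and S8-C9 stand on the climb? At 26% of the stretch of the path in which the bonds change the electronic energy at B3LYP-D3(BJ)/def2-SVP in the gas phase is 16.4 kcal/mol above the complex of the two partners, with C4-C3 at 2.28 Å (bond order 0.24), S8-C9 at 2.81 Å (0.21).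

Where does the transition state lie? The transition state comes at 30% of the stretch of the path in which the bonds change. The two forming bonds have made 28% of their change in bond order at the transition state, on average: by that measure (under 40% early, over 60% late) it is early; where it lies on the way, in per cent of the stretch, is another measure.

How high is the top? The calculation puts it at a 16.6 kcal/mol barrier in electronic energy above the complex of the two partners at B3LYP-D3(BJ)/def2-SVP in the gas phase. Beside it stands a 19.5 kcal/mol barrier in electronic energy above the complex of the two partners at ωB97M-V/def2-TZVP//B3LYP-D3(BJ)/def2-SVP in the gas phase. The path has a single stage.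

I keep going, on the product side of the top. What do C4-C3 and S8-C9 look like there? At 77% of the stretch of the path in which the bonds change the electronic energy at B3LYP-D3(BJ)/def2-SVP in the gas phase is 9.6 kcal/mol below the complex of the two partners, with C4-C3 at 1.60 Å (bond order 0.90), S8-C9 at 2.41 Å (0.76).

The point at 77% of that stretch is not the path's end: its energy stands 25.8 kcal/mol above the minimum at the product end of the path. The step has a reaction energy in electronic energy between the minima at the two ends of the path at B3LYP-D3(BJ)/def2-SVP in the gas phase that comes to -35.4 kcal/mol. On the same geometries the more reliable ωB97M-V/def2-TZVP gives this step a reaction energy of -45.0 kcal/mol.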